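Which bonds have to be made and broken in `O=[c:4]1[o:1][c:2](-c2ccc(C(F)(F)F)s2)[n:6][s:7]1>>O=[C:4]=[O:1].FC(F)(F)c1ccc([C:2]#[N+:6][S-:7])s1`?

The step drawn here, read from left to right, is a loss of carbon dioxide from a 1,3,4-oxathiazol-2-one to a nitrile sulfide.

Let us take it bond by bond. Two bonds break: C2-O1 and S7-C4. No bond forms between atoms that are apart in the reactant. Two further bonds change their order: C2-N6 and C4-O1.

To see where these four bonds lie, read round the ring of `O=[c:4]1[o:1][c:2](-c2ccc(C(F)(F)F)s2)[n:6][s:7]1`. It has five atoms, in the sequence O1, C2, N6, S7, C4, and C4 is bonded back to O1. So O1 stands between the two carbons of the ring, and each of the two breaking bonds has one of those carbons at its end. C4 bears an exocyclic oxygen as a carbonyl group and has no other substituent. C2 bears the one substituent of the ring, a thiophene ring joined through the carbon next to its sulfur. The other carbon next to that sulfur carries a trifluoromethyl group. N6 is bonded to C2 and S7 and bears nothing else, and S7 is bonded to N6 and C4 and bears nothing else. The reactant is drawn with no formal charges. Neither the thiophene ring nor the trifluoromethyl group has a bond among the four.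

With C2-O1 and S7-C4 broken, the ring is open at two places and two fragments remain. One holds C4 with its two oxygens, and there C4-O1 rises to a double bond, which gives `O=C=O`. The other is `FC(F)(F)c1ccc([C:2]#[N+:6][S-:7])s1`, where C2-N6 rises to a triple bond, N6 carries a formal positive charge, and S7 is a terminal atom with a formal negative charge.

In this class one molecule passes through the saddle point; level, geometries and harmonic frequencies: B3LYP-D3(BJ)/def2-SVP; an ideal gas, 298.15 K, 1 atm; barriers count from the reactant at its lowest located minimum. From electronic to Gibbs free energy a barrier adds three changes: zero-point energy, thermal enthalpy, and entropy times minus the temperature. This reaction's barrier: 35.0 kcal/mol in electronic energy, 31.6 kcal/mol in free energy; the correction is -3.4 kcal/mol. The entropy term alone comes to -1.9 kcal/mol: a single molecule keeps its translation and nearly all its rotation on the way to the saddle point. In the 197 reactions counted for this class the median correction is -3.4 kcal/mol, four in five from -4.0 kcal/mol to -2.9 kcal/mol; here it lies inside that range. Taking 3.4 kcal/mol off the electronic barrier of each of these reactions gave the one in free energy to within 0.6 kcal/mol in at least four cases in five: the margin to keep. Here: 31.6 kcal/mol with the median correction, 31.6 kcal/mol by the calculation: 0.0 kcal/mol apart, inside the margin. This step's electronic barrier is better taken from ωB97M-V/def2-TZVP, which on the same geometries gives 43.7 kcal/mol.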